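The forecaster could see the two drawn reactants, the product, the list of bonds that change, the level of theory and the medium; it could see no energy, no distance and no bond order from the calculation. The reaction is `N#C/[CH:5]=[CH:4]/[CH:3]=[CH2:7].C/[CH:9]=[CH:1]/[N+](=O)[O-]>>C[C@H:9]1[C@H:5](C#N)[CH:4]=[CH:3][CH2:7][C@@H:1]1[N+](=O)[O-]`, and partner A is `[CH2:7]=[CH:3]/[CH:4]=[CH:5]/C#N`, which bears C3, C4, C5 and C7, and partner B is `C/[CH:9]=[CH:1]/[N+](=O)[O-]`, which bears C1 and C9. Read off the drawings, partner A is a chain of four conjugated carbon atoms, C7, C3, C4 and C5, with a cyano group on C5 and a methylene end at C7. Partner B is a carbon-carbon double bond that carries a nitro group on C1 and a methyl group on C9. Two bonds form, C7-C1 and C5-C9, so a ring of six carbon atoms closes in the product. In that ring C3-C4 rises to a double bond while C3-C7, C4-C5 and C1-C9 drop to single bonds, and the methyl, cyano and nitro groups sit on C9, C5 and C1. The path treated here is the endo one, and at the transition state the reacting atoms form a ring of six atoms.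

On the barrier, the forecaster reasoned that the nitro group would pull electron density out of partner B. It reasoned that the cyano group would do the same to partner A. Two partners depleted in this way should react sluggishly, so the barrier was expected to lie above that of an unsubstituted parent cycloaddition. On the two new bonds, the forecaster argued that the nitro group should decide which one is further along. Negative charge was expected to gather on C1 as electron density passes from partner A to partner B, so the bond to C1 should stay long at the saddle point. The bond to C9 was expected to be the shorter one. The forecaster thought that the cyano and methyl groups at its two ends would stretch it somewhat, but that the ordering would remain. From these two distances the forecaster judged the degree of bond formation to be ordinary, and it concluded that the transition state would be central.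

Geometry comes first. At the methylene end of partner A, the optimised structure has a C7-C1 distance of 2.21 Å at the transition state; the forecast of 2.45 Å for C7-C1 is 0.24 Å longer than the calculated value. At the cyano-bearing end it shows a C5-C9 distance of 2.26 Å, and here the forecast of 2.15 Å for C5-C9 is 0.11 Å shorter than the calculated value and counts as a hit. The guess that the bond to C9 would be the shorter one does not hold, as it comes out slightly longer than C7-C1. How far the bonding has come is a question for bond orders, where by bond order is meant the Wiberg bond order in the IAO basis, by charge the IAO charge, at B3LYP-D3(BJ)/def2-SVP. In these terms C7-C1 has covered 36% of the way to its product bond order at the transition state, and C5-C9 has covered 36% of the way to its product bond order. On the place of the saddle point along the path, the blind forecast that the transition state would be central does not hold: the saddle point is early. The energy remains, with this convention: unless something else is named, an energy here is an electronic energy at ωB97M-V/def2-TZVP on geometries from B3LYP-D3(BJ)/def2-SVP in the gas phase, and a barrier is counted from the separated molecules. The calculation finds a barrier in electronic energy above the separated molecules at ωB97M-V/def2-TZVP//B3LYP-D3(BJ)/def2-SVP in the gas phase that comes to 18.1 kcal/mol. The blind forecast of 23.5 kcal/mol for the barrier in electronic energy above the separated molecules at ωB97M-V/def2-TZVP//B3LYP-D3(BJ)/def2-SVP in the gas phase lies 5.4 kcal/mol over the calculated value.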